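`COC[C:9]1([C:3](=O)[N:7]=[N+:2]=[N-:1])CC1>>COC[C:9]1([N:7]=[C:3]=O)CC1.[N:2]#[N:1]`

`O=[C:3]([N:7]=[N+:2]=[N-:1])[C:9]1(C2CCC2)CC1>>[N:1]#[N:2].O=[C:3]=[N:7][C:9]1(C2CCC2)CC1`

The two reactions drawn here belong to one class: read from left to right, each is a Curtius rearrangement.

In both the methoxymethyl member and the cyclobutyl member, the reacting part is the same: an acyl azide on a cyclopropane ring. The ring carbon C9 carries the carbonyl carbon C3; C3 carries the oxygen and N7, and the azide chain runs on from N7 through N2 to the terminal N1. C9 is one of the three ring atoms, and the two other ring atoms are methylene carbons that take part in no drawn bond change. In the same step of both reactions the C9-N7 bond forms, the C9-C3 bond breaks and the N7-N2 bond breaks. The C3-N7 bond rises to a double bond, and N2-N1 becomes a triple bond. The one group that differs stands on C9, an atom that gains a bond and loses one. In the methoxymethyl member it is a methylene carbon carrying a methoxy oxygen; in the cyclobutyl member it is a four-membered carbon ring joined through one of its ring atoms. The products of each reaction are molecular nitrogen, made of N2 and N1, and an isocyanate in which N7 is bonded to C9 on the cyclopropane ring and C3 carries the oxygen, with the varied group still on C9.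

At 1.0 kcal/mol or less a gap counts as too close to call; both members' barriers are counted from the reactant at its lowest located minimum; the energies in both media rest on the geometries optimised in the gas phase; the numbers compared are electronic energies at B3LYP-D3(BJ)/def2-SVP. In the gas phase one finds a barrier of 41.2 kcal/mol for the methoxymethyl member and of 39.1 kcal/mol for the cyclobutyl member; the gap is 2.1 kcal/mol, and the lower barrier is the cyclobutyl member's. The methoxymethyl member's barrier stands at 39.9 kcal/mol and the cyclobutyl member's at 38.1 kcal/mol in a conductor-like polarizable continuum model of toluene: the two lie 1.8 kcal/mol apart, and the cyclobutyl member has the lower barrier. Between the gas phase and the conductor-like model of toluene the two barriers move by -1.3 kcal/mol (the methoxymethyl member) and -1.0 kcal/mol (the cyclobutyl member); the gap, the cyclobutyl member's barrier less the methoxymethyl member's, goes from -2.1 kcal/mol to -1.8 kcal/mol: a move of 0.3 kcal/mol. Among 238 counted pairs that 183 reactions of the class form, 0.8 kcal/mol is the median size of a barrier's move and 0.1 kcal/mol that of a gap's; eight of ten gaps move by 0.3 kcal/mol or less; taken over the 100 pairs whose gap is called in the gas phase: the same order in the conductor-like model of toluene in 91, the other order in none, too close to call in 9; this pair is one of those counted. As for a further pair of this class, what the gap is in the gas phase serves as the estimate in the conductor-like model of toluene, and eight of ten stay within 0.3 kcal/mol of that; a single barrier is another matter: its median move, 0.8 kcal/mol, is at least twice the gap's, 0.1 kcal/mol; how true the continuum model is lies outside these numbers. The gap of this pair moves by 0.3 kcal/mol, which lies within the 0.3 kcal/mol that covers eight cases of ten; and the order stands: the lower barrier is the cyclobutyl member's in the gas phase and in the conductor-like model of toluene.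

How often such an estimate holds was counted on some computed cases of the class; for further cases it may hold less often.

On the same geometries the more reliable ωB97M-V/def2-TZVP gives gas-phase barriers of 32.3 kcal/mol for the methoxymethyl member and 31.1 kcal/mol for the cyclobutyl member.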